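In the step `Br[C:1]#[N+:6][O-:8].CO[C:5]1=[CH:3]C(=O)CCC1>>CO[C@@:5]12CCCC(=O)[C@@H:3]1[O:8][N:6]=[C:1]2Br`, which bonds have to be made and broken, and how far along its path does the saddle point lie?

Start with the bonds, taken by their labels. Two bonds have to be made: C1-C5 and O8-C3. No bond comes apart outright. As drawn, C1-N6 goes from a triple bond to a double bond, and C5-C3 drops to a single bond. Both of these changes belong to the same step as the two new bonds.

The step drawn here, read from left to right, is a 1,3-dipolar cycloaddition of a nitrile oxide to an alkene.

Now take the molecules in turn. The partner on the left, `[O-:8][N+:6]#[C:1]Br`, is bromonitrile oxide, with the atoms C1, N6 and O8 in a row. C1 carries the bromine and is joined to N6 on its other side. N6 has the formal positive charge and O8 the formal negative one.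

The other partner, `CO[C:5]1=[CH:3]C(=O)CCC1`, is a ring of six atoms with a ketone group and one carbon-carbon double bond, C5-C3. C5 bears a methoxy group and is joined to a ring methylene. C3 bears one hydrogen and is joined to the carbon of the ketone group.

The new bonds pair the ends of the two partners. The carbon end, C1, goes to C5, the ring carbon with the methoxy group. The oxygen end, O8, goes to C3, the ring carbon next to the ketone group. At the saddle point the reacting atoms C1, N6, O8, C3 and C5 form a ring of five atoms.

Now read the product, `CO[C@@:5]12CCCC(=O)[C@@H:3]1[O:8][N:6]=[C:1]2Br`. C1 still bears the bromine and is double-bonded to N6, and O8 stands between N6 and C3. C5 now has four neighbours: the methoxy oxygen, C1, C3 and a ring methylene. C3 has its hydrogen, O8, C5 and the carbon of the ketone group. The ketone group and the methoxy group both stay in place, and the original carbon ring stays closed, now fused to the new ring along C5-C3. Both C5 and C3 are drawn with a defined configuration in the product.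

Counted from the complex of the two partners, the energies are electronic, at B3LYP-D3(BJ)/def2-SVP in the gas phase; how far a bond has come is measured by the share made of its change in Wiberg bond order from end to end of the path.

This step's barrier is 20.0 kcal/mol and its reaction energy -27.8 kcal/mol.

The saddle point has C1-C5 at 2.16 Å (bond order 0.33) and O8-C3 at 2.28 Å (bond order 0.24).

31%: so far, on the mean, the two forming bonds have come at the saddle point; over 1,461 steps of the class, computed alike, the median is 26%, and the middle eight tenths run from 21% to 31%: this step lies at the upper edge of that span, within a point of its end.

Up to a reaction energy of -34.6 kcal/mol, their median, these steps make up the more downhill half, with saddle points at a median of 24%; the other half at 29%: in this class the bonds have come less far at the saddle points of the more downhill steps; this step is of the less downhill half.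

Three classes computed alike, in the order of their median reaction energies, each with that median and with the median of how far the bonds have come at its saddle points: this step's own class, 1,461 steps: -34.6 kcal/mol, 26%; 657 steps of the kind a 1,3-dipolar cycloaddition of a diazo compound to an alkene: -23.3 kcal/mol, 34%; 58 steps of the kind a 1,5-electrocyclisation of a vinyldiazo compound to a 3H-pyrazole: -2.4 kcal/mol, 41%.

A next step of this step's class has 5 points to allow for around the class's median: eight of ten or more of its steps keep within that; less far the more downhill that next step is. For steps of this kind the more reliable ωB97M-V/def2-TZVP puts the reaction energy about 10 kcal/mol lower than B3LYP-D3(BJ)/def2-SVP does, which would make it about -38 kcal/mol for this step. At ωB97M-V/def2-TZVP the median reaction energy for this step's class would be about -45 kcal/mol in place of -34.6 kcal/mol. At ωB97M-V/def2-TZVP the median reaction energy for the 1,3-dipolar cycloaddition of a diazo compound to an alkene would be about -31 kcal/mol in place of -23.3 kcal/mol. At ωB97M-V/def2-TZVP the median reaction energy for the 1,5-electrocyclisation of a vinyldiazo compound to a 3H-pyrazole would be about -9 kcal/mol in place of -2.4 kcal/mol.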